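What happens to the bonds in these two rearrangements, and what does the calculation say about each?

Start with `N/[C:3](=[CH:8]/O)[NH:4][NH:9]N>>N/[C:3]([CH2:8]O)=[NH+:4]/[N-:9]N`, the first reaction. C8-H9 forms and N9-H9 breaks. Both bonds end at the same atom, H9, which changes its partner. Next comes `N/[C:5](O)=[CH:11]\C[CH:12]=[O:2]>>N[C:5]1(O)[O:2][CH:12]2C[CH:11]21`, the second reaction. C12-C11 forms and C5-O2 forms. Both of these are new bonds, and every atom keeps the neighbours it had.

Now take each molecule patiently. The reactant of the first reaction, `N/[C:3](=[CH:8]/O)[NH:4][NH:9]N`, is an open chain. C3 is tied by a double bond to C8 and bears an amino group, and its remaining bond goes to N4. C8 holds a hydroxyl group and one hydrogen. N4 has one hydrogen and is bonded to N9. N9 holds H9 and carries another amino group, which gives three nitrogen atoms in a row. The atoms N9, N4, C3 and C8 lie in a row along the chain, and H9 goes from one end of that stretch to the other. In the product, `N/[C:3]([CH2:8]O)=[NH+:4]/[N-:9]N`, C8 is a saturated carbon with two hydrogens and the hydroxyl group. C3-C8 drops to a single bond. The double bond of the drawing now runs from C3 to N4. N4 keeps its hydrogen and is drawn with a positive formal charge. N9 has given up its hydrogen and is drawn with a negative one. Both amino groups and the hydroxyl group are untouched, and the molecule is still an open chain.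

The reactant of the second reaction, `N/[C:5](O)=[CH:11]\C[CH:12]=[O:2]`, is an open chain too. C5 bears an amino group and a hydroxyl group and is tied by a double bond to C11. C11 has one hydrogen and is joined through an unlabelled methylene carbon to C12, the carbon of an aldehyde group, whose oxygen is O2. C12-C11 forms between the two carbons that flank the methylene group. C5-O2 forms between the aldehyde oxygen and the carbon with the amino and hydroxyl groups. C5-C11 drops to a single bond, and C12-O2 drops to a single bond. The product, `N[C:5]1(O)[O:2][CH:12]2C[CH:11]21`, has two rings that share one edge. C5, O2, C12 and C11 make a ring of four atoms; C11, C12 and the methylene carbon make a ring of three. The aldehyde group is gone, O2 is an ether oxygen in a ring, and C5 carries the amino nitrogen, the hydroxyl oxygen and O2. The drawing shows neutral atoms throughout.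

Count the bonds to hydrogen while the drawings are in view. In the first reactant there are two on each amino group, one each on N4, N9 and C8, and one on the hydroxyl oxygen, eight in all. In the second reactant there are two on the amino group, two on the methylene carbon, one each on C11 and C12, and one on the hydroxyl oxygen, seven in all.

The two reactions have things in common. Each starts from one open chain with a carbon-carbon double bond, each has an amino group on one carbon of that double bond and a hydroxyl group on one of its two carbons, and in each that double bond is drawn single at the end. They part in much else. The first reaction has a row of three nitrogens, the second an aldehyde. The first moves one atom along the chain and stays open, with a pair of formal charges drawn in the product. The second closes two rings. The first turns a bond from nitrogen to hydrogen into one from carbon to hydrogen; the second leaves all its bonds to hydrogen where they were.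

Sorted by what the drawings show, one or more of the bonds that form or break in the first reaction end at a hydrogen atom, in the second reaction none does; both start from one molecule and end as one. All barriers here stand at ωB97M-V/def2-TZVP on geometries from B3LYP-D3(BJ)/def2-SVP in the gas phase; each barrier is counted from the minimum at the reactant end of the path. Zero-point and thermal terms come from a frequency calculation at B3LYP-D3(BJ)/def2-SVP, at 298.15 K. The barrier of the first reaction, kind by kind, in kcal/mol: 47.8 (electronic energy), 43.4 (with zero-point energy), 43.3 (enthalpy), 43.7 (free energy, harmonic, 1 atm), 43.5 (free energy, low modes after Grimme, 1 M). From electronic energy to free energy, the second reaction's barrier in kcal/mol reads 52.1 (electronic energy), 50.8 (zero-point energy added), 50.2 (enthalpy), 51.6 (free energy, harmonic, 1 atm), 51.6 (free energy, low modes after Grimme, 1 M). A move of the standard state from 1 atm to 1 M changes neither free-energy barrier: one species goes in and one saddle point comes out in each reaction. Apart from the standard state, the last step moves the first reaction's barrier by about -0.2 and the second's by about -0.1 kcal/mol: the low modes' treatment after Grimme.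

For the hydrogen shift and the ring closure in turn, zero-point energy shifts the first reaction's barrier by -4.4 and the second reaction's by -1.3 kcal/mol; 3.1 kcal/mol lies between the two steps, and the lower one is the first reaction's. Against the count of bonds to hydrogen made on the drawings, above 2,500 cm-1 the first reaction has eight modes in the reactant and seven at the saddle point, the second seven and seven; in both the first count equals the number of bonds to hydrogen atoms. One bond to hydrogen is given up in the chain of nitrogens, while the aldehyde keeps all of its own, and the modes above 2,500 cm-1 move the first reaction's barrier by -4.3 and the second's by +0.4 kcal/mol: the first reaction's part is the lower by 4.7 kcal/mol; all other modes together move the first's by -0.1 and the second's by -1.7 kcal/mol. Where one reaction hands a hydrogen on and the other joins carbon and oxygen atoms alone, as in 79 of 100 pairs of this kind, the reaction with a hydrogen among the atoms whose bonds form or break has the lower zero-point step. The modes above 2,500 cm-1 are the stretches of the bonds to hydrogen; in the first reaction the one such bond that breaks has no stretch of that kind at the saddle point: it has become the motion over the barrier, which carries no zero-point energy: so the first reaction's barrier with zero-point energy falls. The move of H9 from N9 to C8 has relatives among other computed reactions: among the 268 reactions from one molecule, where a hydrogen goes from nitrogen to carbon, the zero-point step has a median of -3.8 and its first and last tenth at -5.5 and -2.9 kcal/mol: the first reaction's, -4.4 kcal/mol, lies between these two tenths. Around the ring of C5, O2, C12 and C11 there are relatives too: -1.3 kcal/mol is the second reaction's zero-point step; the 2,894 reactions from one molecule with no hydrogen among the atoms whose bonds form or break, whose changing bonds close a ring of four, have a median of -1.9, with the first tenth at -3.3 and the last at -0.8 kcal/mol: it lies between the two tenths. Finally, with the hydrogen shift and the double ring closure set side by side, the second reaction's barrier is the higher in both: by 4.3 kcal/mol in electronic energy and by 8.1 kcal/mol in free energy (low modes after Grimme, 1 M), a gap wider by 3.8 kcal/mol.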